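The question: how high is the barrier of the step `C/[N:5]=[CH:1]/[C:3](C1CCC1)=[N+:8]=[N-:9]>>C[n:5]1[cH:1][c:3](C2CCC2)[n:8][n:9]1`, and how far does that number differ from one level of theory to the next?

One bond has to be made and none has to break outright: N5-N9 forms, and that closes the ring. N5-C1, a double bond in the reactant, drops to a single bond, as does C3-N8, and C1-C3 gains double-bond character. The open chain runs from N5 through C1, C3 and N8 to the terminal nitrogen N9, so joining its two ends gives a ring of five atoms. The methyl group stays on N5 and the cyclobutyl group stays on C3; neither takes part in the bond changes as drawn. As drawn, from left to right, this step is a ring closure of an alpha-diazoimine to a 1,2,3-triazole.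

The saddle point and the minima on both sides were optimised at B3LYP-D3(BJ)/def2-SVP, and every other level in this answer is a single point on those structures. What height does the saddle point have at the level of its own geometry? What does each single point give on these structures? What energy separates the two sides of the step, level by level? And how far does each barrier stand from the one at the geometry's own level?

The level is B3LYP-D3(BJ)/def2-SVP in the gas phase and the energies are given in electronic energy, unless something else is named; a barrier is counted from the reactant at its lowest located minimum. The saddle point of this step has a barrier of 9.7 kcal/mol in electronic energy above the reactant at its lowest located minimum at B3LYP-D3(BJ)/def2-SVP in the gas phase. The single points start with a barrier of 10.0 kcal/mol in electronic energy above the reactant at its lowest located minimum at B3LYP-D3(BJ)/def2-TZVP//B3LYP-D3(BJ)/def2-SVP in the gas phase. The second of them comes out as a barrier of 10.0 kcal/mol in electronic energy above the reactant at its lowest located minimum at ωB97M-V/def2-TZVP//B3LYP-D3(BJ)/def2-SVP in the gas phase. The third yields a barrier of 10.0 kcal/mol in electronic energy above the reactant at its lowest located minimum at ωB97X-D/6-311+G(d,p)//B3LYP-D3(BJ)/def2-SVP in the gas phase. The fourth, the remaining level, yields a barrier of 11.9 kcal/mol in electronic energy above the reactant at its lowest located minimum at M06-2X/6-311+G(d,p)//B3LYP-D3(BJ)/def2-SVP in the gas phase.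

Now the two sides of the step, from the reactant as drawn to the product as drawn. The ring closure as a whole has a reaction energy in electronic energy between the separate, relaxed molecules of the two sides at B3LYP-D3(BJ)/def2-SVP in the gas phase that comes to -22.5 kcal/mol. The first single point assigns it a reaction energy in electronic energy between the separate, relaxed molecules of the two sides at B3LYP-D3(BJ)/def2-TZVP//B3LYP-D3(BJ)/def2-SVP in the gas phase that comes to -20.7 kcal/mol. The second assigns it a reaction energy in electronic energy between the separate, relaxed molecules of the two sides at ωB97M-V/def2-TZVP//B3LYP-D3(BJ)/def2-SVP in the gas phase that comes to -28.4 kcal/mol. From the third comes a reaction energy in electronic energy between the separate, relaxed molecules of the two sides at ωB97X-D/6-311+G(d,p)//B3LYP-D3(BJ)/def2-SVP in the gas phase that comes to -27.9 kcal/mol. From the fourth comes a reaction energy in electronic energy between the separate, relaxed molecules of the two sides at M06-2X/6-311+G(d,p)//B3LYP-D3(BJ)/def2-SVP in the gas phase that comes to -26.4 kcal/mol.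

The shifts of the barrier come in the same order of levels. For the first single point, going from B3LYP-D3(BJ)/def2-SVP to B3LYP-D3(BJ)/def2-TZVP//B3LYP-D3(BJ)/def2-SVP, in electronic energy in the gas phase, moves the barrier, counted from the reactant at its lowest located minimum, by 0.3 kcal/mol, which counts as about the same. For the second, going from B3LYP-D3(BJ)/def2-SVP to ωB97M-V/def2-TZVP//B3LYP-D3(BJ)/def2-SVP, in electronic energy in the gas phase, moves the barrier, counted from the reactant at its lowest located minimum, by 0.3 kcal/mol, which counts as about the same. For the third, going from B3LYP-D3(BJ)/def2-SVP to ωB97X-D/6-311+G(d,p)//B3LYP-D3(BJ)/def2-SVP, in electronic energy in the gas phase, moves the barrier, counted from the reactant at its lowest located minimum, by 0.3 kcal/mol, which counts as about the same. For the fourth, going from B3LYP-D3(BJ)/def2-SVP to M06-2X/6-311+G(d,p)//B3LYP-D3(BJ)/def2-SVP, in electronic energy in the gas phase, raises the barrier, counted from the reactant at its lowest located minimum, by 2.2 kcal/mol.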